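`CO[B:5](OC)[CH2:6][C:3]#[C:7]C#N.C[CH:1]=[O:8]>>CO[B:5](OC)[O:8][C@@H:1](C)[C:7](C#N)=[C:3]=[CH2:6]`

`CO[B:5](OC)[CH2:6][C:3]#[C:7]C(F)(F)F.C[CH:1]=[O:8]>>CO[B:5](OC)[O:8][C@@H:1](C)[C:7](C(F)(F)F)=[C:3]=[CH2:6]`

One class holds both reactions shown: taken from left to right as drawn, either one is a propargylboration of an aldehyde, in which the far end of the triple bond takes the carbonyl carbon over a ring of six.

One group is swapped between these two reactions: the cyano member has a cyano group on C7, and the trifluoromethyl member has a trifluoromethyl group there. On the left-hand side of each stand two molecules. One is the boron reagent: B5 carries two methoxy groups and the methylene carbon C6, and C6 is joined to the alkyne carbon C3, whose triple-bond partner is C7. The other is the aldehyde, with its carbonyl carbon C1 and its carbonyl oxygen O8. On the right-hand side of each stands one molecule, an allene: C7, C3 and C6 run in a row and end in a terminal methylene, and B5 has three oxygens on it. For both members, C7-C1 and B5-O8 are new bonds on the right-hand side, and C6-B5 is gone. O8-C1 drops to a single bond, C7-C3 drops to a double bond, and C3-C6 rises to a double bond. The changed group stands directly on C7 on both sides, an atom whose bonds change. On the left-hand side C7 is the alkyne end; on the right-hand side it is the allene end that holds C1.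

What is compared throughout is the electronic reaction energy at B3LYP-D3(BJ)/def2-SVP; a reaction energy is, for both members, the difference between the separate, relaxed molecules of the two sides, left-hand side subtracted from right-hand side; a difference of 1.0 kcal/mol or less is too close to call; above that, the lower reaction energy is the more negative or less positive one; in the solvent model no structure is relaxed again: reactants and products stand as optimised in the gas phase.

For the reaction energy in the gas phase the calculation returns -42.5 kcal/mol for the cyano member and -50.3 kcal/mol for the trifluoromethyl member, so that the trifluoromethyl member lies 7.8 kcal/mol lower.

In a conductor-like polarizable continuum model of acetonitrile, -39.2 kcal/mol is computed as the reaction energy of the cyano member, -46.8 kcal/mol as that of the trifluoromethyl member, so that the trifluoromethyl member lies 7.6 kcal/mol lower.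

The trifluoromethyl member's reaction energy less the cyano member's equals the energy of an exchange on paper, in which the trifluoromethyl member's reaction runs forwards and the cyano member's backwards.

From the gas phase to the conductor-like model of acetonitrile, +3.3 kcal/mol is the shift of the cyano member's reaction energy and +3.5 kcal/mol that of the trifluoromethyl member's; the difference between the two changes by 0.2 kcal/mol, from -7.8 kcal/mol to -7.6 kcal/mol.

From 41 reactions of this class 37 pairs were formed and counted: the median sizes are 3.5 kcal/mol for the shift of a reaction energy and 0.4 kcal/mol for the change of a difference; in eight pairs out of ten the change stays at 0.8 kcal/mol or less; of 26 pairs with a lower member in the gas phase, that member is still the lower in the conductor-like model of acetonitrile in 26, the other one in none, and the call is too close in none; the pairs counted for the class include this pair.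

Looking ahead to the next pair of this class, the difference in the gas phase is kept as the estimate in the conductor-like model of acetonitrile, with 0.8 kcal/mol either way covering eight cases out of ten; of the 26 ranked pairs the ranking survives in 26; one reaction energy alone shifts by 3.5 kcal/mol in the median, at least double the 0.4 kcal/mol of a difference; agreement between the two settings is counted; the accuracy of the continuum model is a separate matter.

Carried over unchanged, this pair's difference would be off by 0.2 kcal/mol, within the 0.8 kcal/mol allowed; the trifluoromethyl member stays the lower member, in the gas phase and in the conductor-like model of acetonitrile.

How often such an estimate holds was counted on some computed cases of the class; for further cases it may hold less often.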